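What could the forecaster see, and what was hidden from it? It had the drawn structures, the list of bonds that change, the method and the questions. It had no energy, no length and no bond order. The reactant is `[H]/[N:9]=[CH:7]/[N:6](C)[N:8](N(C)O)[NH2:1]`, and it falls apart into `C/[N:6]=[CH:7]/[NH2:9]` and `[H]/[N:1]=[N:8]\N(C)O`. Anyone can read the bookkeeping off these drawings. H1 leaves N1 and arrives at N9, so N1-H1 breaks and N9-H1 forms. N8-N6 breaks, and that cut separates the two fragments. The reacting atoms H1, N1, N8, N6, C7 and N9 close a ring of six atoms at the saddle point.

From there the forecast began. The forecaster reasoned that single bonds between nitrogens in a chain like this one are weak, so that cutting one should cost little. It reasoned that the price of the step should lie in bringing the six atoms into a cyclic arrangement for the hydrogen to cross. The forecaster thought that the amino nitrogen and the substituents near N8 should support the fragment with the new nitrogen-nitrogen double bond, and it expected the barrier to stand at the low end for fragmentations of this sort. On the hydrogen, the forecaster argued that the two nitrogens should be alike in basicity, so that the transfer should be evenly shared, but that premise is probably mistaken, since an amidine imine nitrogen like N9 is normally more basic than a hydrazine-type nitrogen like N1. It expected the old bond to H1 to be moderately stretched and the new one to be somewhat longer than that. The saddle point was expected in the middle of the path.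

What has to be known first? The geometry, and within it the place of the hydrogen. On the receiving side, the optimised saddle point has N9-H1 at 1.71 Å at the transition state, against N9-H1 at 1.02 Å at the product end of the path. The blind forecast of 1.38 Å for N9-H1 at the transition state came out 0.33 Å too short. And the side that gives the hydrogen up? That bond starts with N1-H1 at 1.02 Å at the reactant end of the path and is found with N1-H1 at 1.06 Å at the transition state. For this second distance, the forecast of 1.22 Å for N1-H1 came out 0.16 Å too long.

The remaining cut is the one between the nitrogens. The computed path shows N8-N6 at 1.41 Å at the reactant end of the path and then N8-N6 at 2.03 Å at the transition state.

Lengths alone do not tell how much bonding is left, and a second measure is needed. A word on terms: by bond order is meant the Wiberg bond order in the IAO basis, by charge the IAO charge, at B3LYP-D3(BJ)/def2-SVP. In this measure, the bond order of N1-H1 at the transition state, 0.73, is larger than that of N8-N6, 0.41. How far has each of the three bonds gone? N8-N6 has covered 57% of the way to its product bond order at the transition state, while N1-H1 has covered 20% of the way to its product bond order. N9-H1 has covered 18% of the way to its product bond order. Over the set, the three forming and breaking bonds have made 32% of their change in bond order on average. As to where the saddle point lies on the path, the blind forecast that the transition state would be central does not hold: the saddle point is early.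

Only now does the height of the climb come into question, and an energy needs its convention. Here the level is ωB97M-V/def2-TZVP//B3LYP-D3(BJ)/def2-SVP in the gas phase and the energies are given in electronic energy, unless something else is named; a barrier is counted from the minimum at the reactant end of the path. The end of the path is marked by a -17.6 kcal/mol reaction energy in electronic energy between the minima at the two ends of the path at ωB97M-V/def2-TZVP//B3LYP-D3(BJ)/def2-SVP in the gas phase. The climb itself comes out as a 23.9 kcal/mol barrier in electronic energy above the minimum at the reactant end of the path at ωB97M-V/def2-TZVP//B3LYP-D3(BJ)/def2-SVP in the gas phase. The blind forecast of 32.0 kcal/mol for the barrier in electronic energy above the minimum at the reactant end of the path at ωB97M-V/def2-TZVP//B3LYP-D3(BJ)/def2-SVP in the gas phase came out 8.1 kcal/mol too high.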